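`C[S@:9](=[O:4])[CH2:5]/[CH:6]=[CH:8]/C(F)(F)F`

The ring of atoms in which the bonds change has five members at the saddle point, S9, O4, C8, C6 and C5, and the reaction as drawn is `C[S@:9](=[O:4])[CH2:5]/[CH:6]=[CH:8]/C(F)(F)F>>C[S:9][O:4][C@H:8](C(F)(F)F)[CH:6]=[CH2:5]`. The step drawn here, read from left to right, is a [2,3]-sigmatropic rearrangement of an allylic sulfoxide or selenoxide (the Mislow-Evans type).

The reactant is a sulfoxide. S9 carries a methyl group, the doubly bonded oxygen O4 and the methylene carbon C5, and its configuration at sulfur is drawn as defined. C5 is joined by a single bond to C6, and C6 is joined by a double bond to C8. C6 bears one hydrogen. C8 bears one hydrogen and the trifluoromethyl group. Across the double bond, the trifluoromethyl group and C5 stand trans to each other as drawn. The methyl carbon on S9 and the carbon of the trifluoromethyl group lie outside the reacting atoms, and neither of these groups has a bond that changes.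

One bond forms and one bond breaks. C8-O4 forms and joins O4 to the carbon that holds the trifluoromethyl group. C5-S9 breaks and parts the methylene carbon from sulfur. Three further bonds change order in the same step: C6-C5 rises to a double bond, C8-C6 drops to a single bond, and S9-O4 drops to a single bond.

The product, `[CH2:5]=[CH:6][C@H:8]([O:4][S:9]C)C(F)(F)F`, is a sulfenate ester. Its new link is the oxygen O4 between S9 and C8, and C8 is now a stereocentre drawn with a defined configuration, bearing hydrogen, the trifluoromethyl group, O4 and a vinyl group with C5 as its terminal methylene.

In this class one molecule passes through the saddle point; level, geometries and harmonic frequencies: B3LYP-D3(BJ)/def2-SVP, gas phase; both barriers count from the reactant at its lowest located minimum. Zero-point energy is what a molecule's vibrations keep at absolute zero; a barrier takes in its change from starting point to saddle point. The barrier goes from 13.1 kcal/mol in electronic energy to 12.2 kcal/mol with zero-point energy: by -0.9 kcal/mol. Over 114 counted reactions of the class: a median of -0.7 kcal/mol, -1.0 kcal/mol to -0.5 kcal/mol for four in five. What to try on a further reaction of the class: take off 0.7 kcal/mol, allow a margin of 0.3 kcal/mol; at least four cases in five stayed inside that. Here: 13.1 kcal/mol less 0.7 kcal/mol leaves 12.4 kcal/mol, against 12.2 kcal/mol computed: 0.2 kcal/mol apart, inside the margin.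

How often such an estimate holds was counted on some computed cases of the class; for further cases it may hold less often.

B3LYP-D3(BJ)/def2-SVP puts this step's electronic barrier too low: on the same geometries ωB97M-V/def2-TZVP gives 25.9 kcal/mol.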